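In `C/[CH:5]=[CH:8]/[CH:2]=[CH2:4].COC[C:3](C)=[S:7]>>COC[C@@:3]1(C)[C@@H:5](C)[CH:8]=[CH:2][CH2:4][S:7]1`, a methyl group sits on C5 at one end of the diene, the other end, C4, is an unsubstituted methylene, and C3 of the thiocarbonyl compound carries a methyl group and a methoxymethyl group, whose ether oxygen stands one carbon away from C3. As drawn, from left to right, this step is a hetero-Diels-Alder reaction of a diene with a thiocarbonyl compound. On the left stand two molecules: the diene `[CH2:4]=[CH:2]/[CH:8]=[CH:5]/C`, an open chain of the four carbons C5, C8, C2 and C4 with double bonds C5-C8 and C2-C4 and a trans arrangement about C5-C8, and the thiocarbonyl compound `COC[C:3](C)=[S:7]`, with its C3-S7 double bond. On the right stands one molecule, `COC[C@@:3]1(C)[C@@H:5](C)[CH:8]=[CH:2][CH2:4][S:7]1`, a ring of six atoms that runs through S7, C3, C5, C8, C2 and C4. Two bonds are new on the product side: C5-C3 forms between the methyl-bearing end of the diene and the thiocarbonyl carbon, and C4-S7 forms between the methylene end and sulfur. C3-S7 drops to a single bond, C5-C8 drops to a single bond and C2-C4 drops to a single bond, while C8-C2 rises to a double bond. Both C3 and C5 are stereocentres in the product, with their configurations specified as drawn. Each reaction energy is taken between the separate, relaxed molecules of the two sides; the comparison is of electronic energies in the gas phase; the two levels differ in how the energy is computed, not in the structures: the geometries are those of B3LYP-D3(BJ)/def2-SVP. From B3LYP-D3(BJ)/def2-SVP to B3LYP-D3(BJ)/def2-TZVP this step's reaction energy goes from -36.7 kcal/mol to -30.4 kcal/mol: the reaction energy shifts by +6.3 kcal/mol. Among the 160 steps counted for this class, the shift has a median of +5.4 kcal/mol, eight of ten from +4.4 kcal/mol to +6.3 kcal/mol; this step is not among those counted; it lies at the upper end of that span. For a further step in this class, the estimate of the reaction energy at B3LYP-D3(BJ)/def2-TZVP is the value at B3LYP-D3(BJ)/def2-SVP plus 5.4 kcal/mol, usually to within 1.0 kcal/mol (how far that span reaches from its median); that margin is on the change of level alone. This step by the rule: -36.7 kcal/mol plus 5.4 kcal/mol comes to -31.3 kcal/mol, against -30.4 kcal/mol at B3LYP-D3(BJ)/def2-TZVP; the two values lie 0.9 kcal/mol apart, inside the margin; taken over unchanged, the value at B3LYP-D3(BJ)/def2-SVP would lie 6.3 kcal/mol from the one at B3LYP-D3(BJ)/def2-TZVP.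

How often such an estimate holds was counted on some computed cases of the class; for further cases it may hold less often.

On the same geometries the more reliable ωB97M-V/def2-TZVP gives this step a reaction energy of -39.6 kcal/mol.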